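What has to be made and broken to get across `C=CC[N+:3](=[CH2:2])[O-:7].O=C[CH:6]=[CH2:1]>>C=CC[N:3]1[CH2:2][CH2:1][C@H:6](C=O)[O:7]1`?

C2-C1 forms and O7-C6 forms, and those are the two bonds to make. C2-N3 drops to a single bond, and C1-C6 drops to a single bond; both pairs of atoms stay joined. As drawn, from left to right, this step is a 1,3-dipolar cycloaddition of a nitrone to an alkene.

On the left stands the nitrone `C=CC[N+:3](=[CH2:2])[O-:7]`. Its N3 bears a formal positive charge, an allyl group, a double bond to the methylene carbon C2 and a single bond to O7, which bears a formal negative charge. The partner is `[CH2:1]=[CH:6]C=O`, an alkene whose methylene end is C1 and whose other alkene carbon, C6, bears one hydrogen and a formyl group. On the right stands a single molecule, `C=CC[N:3]1[CH2:2][CH2:1][C@H:6](C=O)[O:7]1`, with no formal charges. Its ring has five atoms: the nitrone supplies C2, N3 and O7, and the alkene supplies C1 and C6. C2 and C1 each carry two hydrogens in that ring. C6 now bears O7, C1, the formyl group and one hydrogen, and it is a stereocentre, drawn with one configuration.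

One set of geometries, optimised at B3LYP-D3(BJ)/def2-SVP, serves both levels; by reaction energy is meant the difference between the separate, relaxed molecules of the two sides; the comparison is of electronic energies in the gas phase. This step's reaction energy is -29.7 kcal/mol at B3LYP-D3(BJ)/def2-SVP and -33.5 kcal/mol at ωB97M-V/def2-TZVP; that is a shift of -3.8 kcal/mol. Over 482 counted steps of this class, the shift has a median of -3.8 kcal/mol, eight of ten from -6.0 kcal/mol to -2.4 kcal/mol; this step is among those counted and lies inside that span. On a further step of the class, take 3.8 kcal/mol off the value at B3LYP-D3(BJ)/def2-SVP, and the result estimates its reaction energy at ωB97M-V/def2-TZVP, allowing 2.2 kcal/mol (how far the span above reaches from its median); it is the shift's spread that the margin measures: how near either level comes to the true value is another matter. Worked on this step, -29.7 kcal/mol less 3.8 kcal/mol makes -33.5 kcal/mol: the value at ωB97M-V/def2-TZVP, to the tenth.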